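`C[C:1](O)=[O:9].C/[CH:5]=[CH:8]/N`

Four atoms make up the ring in which the bonds change at the saddle point: C1 and O9 of the acid `CC(=O)O`, and C5 and C8 of the amine-bearing alkene `C/C=C/N`. With its labels, the step is `C[C:1](O)=[O:9].C/[CH:5]=[CH:8]/N>>C[C@@:1]1(O)[O:9][C@@H:8](N)[C@@H:5]1C`.

What do the drawn structures require? C1-C5 forms and O9-C8 forms. C1-O9 drops to a single bond, and C8-C5 drops to a single bond. The product `C[C@H:5]1[C@H:8](N)[O:9][C@@:1]1(C)O` keeps the hydroxyl group and a methyl group on C1, the amino group on C8 and the other methyl group on C5.

Where do the geometries come from? The saddle point and the minima on both sides of it were optimised at B3LYP-D3(BJ)/def2-SVP in the gas phase. Each of the two other levels adds only a single-point energy on those structures.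

How are the energies counted? By this convention: what follows is electronic energy at B3LYP-D3(BJ)/def2-SVP in the gas phase wherever nothing else is named, with each barrier counted from the separated molecules.

How does the barrier respond when the level is changed while the structures stay as they are?

What does the change to M06-2X/def2-TZVP do? The calculation gives a clear reply: in electronic energy in the gas phase, the change from B3LYP-D3(BJ)/def2-SVP to M06-2X/def2-TZVP//B3LYP-D3(BJ)/def2-SVP raises the barrier, counted from the separated molecules, by 1.8 kcal/mol.

And what of ωB97M-V/def2-TZVP? Here the calculation finds that, in electronic energy in the gas phase, the change from B3LYP-D3(BJ)/def2-SVP to ωB97M-V/def2-TZVP//B3LYP-D3(BJ)/def2-SVP moves the barrier, counted from the separated molecules, by 0.7 kcal/mol, which counts as about the same.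

How high, then, is the climb to the four-membered saddle point at each of the three levels, taken in the same order? According to the calculation, keeping the structures of the saddle point and of the minima on both sides as B3LYP-D3(BJ)/def2-SVP gave them, the barrier in electronic energy above the separated molecules in the gas phase is 38.9 kcal/mol at B3LYP-D3(BJ)/def2-SVP, 40.7 kcal/mol at M06-2X/def2-TZVP and 39.6 kcal/mol at ωB97M-V/def2-TZVP.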